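The frontier orbitals open the look at this reaction: `C1CC1N=[C:1]=[N:5]C1CC1.[O:3]=[CH:8][OH:9]>>C1CC1/N=[C:1](/[NH:5]C1CC1)[O:3][CH:8]=[O:9]`. Partner A is `[C:1](=NC1CC1)=[N:5]C1CC1`, which bears C1 and N5, and partner B is `[O:3]=[CH:8][OH:9]`, which bears H9, O3, C8 and O9. For every energy that comes, here the level is PBE0-D3(BJ)/def2-TZVP//B3LYP-D3(BJ)/def2-SVP in the gas phase, energies are told in electronic energy with zero-point energy and a barrier is measured from the separated molecules, save where something else is named. On the one side stand the HOMO of partner A at -6.4 eV at B3LYP-D3(BJ)/def2-SVP and the LUMO of partner A at 0.6 eV at B3LYP-D3(BJ)/def2-SVP. On the other stand the HOMO of partner B at -8.0 eV at B3LYP-D3(BJ)/def2-SVP and the LUMO of partner B at -0.1 eV at B3LYP-D3(BJ)/def2-SVP.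

Which pairing of a filled with an empty orbital has the narrower gap? The gap from the HOMO of partner B to the LUMO of partner A at B3LYP-D3(BJ)/def2-SVP, 8.6 eV, is larger than the gap from the HOMO of partner A to the LUMO of partner B at B3LYP-D3(BJ)/def2-SVP, 6.3 eV.

What has to happen in the bonds? As drawn, from left to right, this step is an addition of a carboxylic acid to a carbodiimide over a ring of six, giving the O-acylisourea. Reading the two sides of the drawing, H9 leaves O9 and ends on N5, so the bond O9-H9 breaks and N5-H9 forms. The carbonyl oxygen O3 attaches to C1, the central carbon of partner A, and C1-O3 forms. In the drawn product, N5-C1 drops to a single bond, O3-C8 drops to a single bond and C8-O9 rises to a double bond. Each nitrogen of partner A bears a cyclopropyl group, and neither of these groups takes part in the bond changes as drawn. This leaves an open question: does the hydrogen move in the same phase as the new carbon-oxygen bond, or apart from it?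

What does the saddle point look like? The optimised structure has lengths of 1.11 Å for N5-H9 and 2.15 Å for C1-O3 and 1.45 Å for O9-H9 at the transition state.

How far has each bond come there? For this question, by bond order is meant the Wiberg bond order in the IAO basis, by charge the IAO charge, at B3LYP-D3(BJ)/def2-SVP. N5-H9 stands at 68% of its change in bond order at the transition state, and O9-H9 stands at 69% of its change in bond order. For the remaining bond, C1-O3 stands at 23% of its change in bond order. As for the sequence, along the path C1-O3 lags behind N5-H9. The two bonds to hydrogen need their own answer: along the path O9-H9 and N5-H9 change together. Along the path the bonds change in one stage, and the saddle point is central.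

Which partner gives electrons on the way to this point? Partner A has given up 0.29 e of charge at the transition state, and partner B has taken up 0.29 e of charge at the transition state.

What does it cost to bend each molecule into its shape at the saddle point? The electronic distortion energy of partner B at B3LYP-D3(BJ)/def2-SVP in the gas phase, 52.5 kcal/mol, is larger than that of partner A, 17.5 kcal/mol. Set against this cost is an electronic interaction energy of -69.9 kcal/mol between the two distorted partners at the transition state at B3LYP-D3(BJ)/def2-SVP in the gas phase.

How high is the pass from the two separated molecules? The calculation arrives at a barrier of 5.2 kcal/mol in electronic energy with zero-point energy above the separated molecules at PBE0-D3(BJ)/def2-TZVP//B3LYP-D3(BJ)/def2-SVP in the gas phase.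

Where does the step end? The path closes with a -15.6 kcal/mol reaction energy in electronic energy with zero-point energy between the separate, relaxed molecules of the two sides at PBE0-D3(BJ)/def2-TZVP//B3LYP-D3(BJ)/def2-SVP in the gas phase.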